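Which bonds have to be made in `CC(=O)[C:8]#[N+:9][O-:2].CC(C)[C:4]#[CH:3]>>CC(=O)[c:8]1[n:9][o:2][cH:3][c:4]1C(C)C`? Two of them: C8-C4 and O2-C3, each joining an atom of one molecule to an atom of the other. The step drawn here, read from left to right, is a 1,3-dipolar cycloaddition of a nitrile oxide to an alkyne.

Now take the molecules in turn, and keep your eye on the labels. What is the left-hand molecule? It holds a short chain of three reacting atoms, C8, N9 and O2. C8 is joined to N9 by a triple bond, N9 carries a formal positive charge, and O2, bound to N9, carries a formal negative charge. Beyond the reacting atoms, C8 bears an acetyl group. And the second molecule? It is a terminal alkyne: C4 and C3 share a triple bond, C3 bears a hydrogen, and C4 bears an isopropyl group. Which end meets which? As drawn, the carbon with the isopropyl group, C4, bonds to C8, and the carbon with the hydrogen, C3, bonds to O2. At the saddle point the reacting atoms form a ring of five atoms.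

What do you see on the right of the arrow? You see a new five-membered ring of C8, N9, O2, C3 and C4, and no formal charges remain. C8-N9 and C4-C3, drawn as triple bonds on the left, are ring bonds here. C8 keeps the acetyl group, C4 keeps the isopropyl group, and C3 keeps its hydrogen.

Electronic energies in the gas phase, barriers from the separated molecules; both levels on geometries from B3LYP-D3(BJ)/def2-SVP. From B3LYP-D3(BJ)/def2-SVP to B3LYP-D3(BJ)/def2-TZVP this step's barrier goes from 8.0 kcal/mol to 10.9 kcal/mol: by +2.9 kcal/mol. The 107 steps of its class computed alike show +2.8 kcal/mol in the median for that change, eight of ten between +2.2 kcal/mol and +3.7 kcal/mol: this step lies inside that span. What to allow for on a next step of this class computed alike: 0.9 kcal/mol around the barrier at B3LYP-D3(BJ)/def2-SVP with the class's median added, as in eight of ten or more of these steps. For this step the sum is 10.8 kcal/mol and the barrier at B3LYP-D3(BJ)/def2-TZVP 10.9 kcal/mol: 0.1 kcal/mol apart, within the allowance.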